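Which groups sit at the reacting atoms? On the left stands the carbodiimide `C1CC1N=[C:9]=[N:6]C1CC1`. Its central carbon C9 has two doubly bonded nitrogens, N6 and an unlabelled one, and each nitrogen carries a cyclopropyl group. Beside it stands acetic acid `C[C:4](=[O:2])[OH:7]`, whose carboxyl carbon C4 carries a methyl group, the carbonyl oxygen O2 and the hydroxyl oxygen O7, which bears H7. On the right stands one product, `C[C:4]([O:2]/[C:9](=N\C1CC1)[NH:6]C1CC1)=[O:7]`.

As drawn, from left to right, this step is an addition of a carboxylic acid to a carbodiimide over a ring of six, giving the O-acylisourea.

Which bonds are new on the product side? N6-H7 forms, and C9-O2 forms.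

Which bond is gone? O7-H7 breaks, and H7 passes from O7 to N6.

Which bonds are drawn with a new order? N6-C9 drops to a single bond, O2-C4 drops to a single bond, and C4-O7 rises to a double bond.

What sits at the reacting atoms on the product side? C9 carries O2, N6 and the unlabelled nitrogen. N6 carries C9, the former H7 and a cyclopropyl group. O2 bridges C4 and C9, and O7 is the carbonyl oxygen on C4.

All energies are electronic energies in the gas phase; only the level of the energy changes: the geometries are those of B3LYP-D3(BJ)/def2-SVP; a reaction energy is the difference between the separate, relaxed molecules of the two sides.

The reaction energy of this step is -20.6 kcal/mol at B3LYP-D3(BJ)/def2-SVP, -18.8 kcal/mol at ωB97M-V/def2-TZVP: the reaction energy shifts by +1.8 kcal/mol.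

In this class, with 49 steps counted, the median shift is +2.3 kcal/mol and eight of ten fall between +2.0 kcal/mol and +3.1 kcal/mol; among those counted, this step lies under that span.

On a further step of the class, add 2.3 kcal/mol to its reaction energy at B3LYP-D3(BJ)/def2-SVP to estimate the one at ωB97M-V/def2-TZVP, allowing 0.8 kcal/mol, as far as that span reaches from the median; it is the shift's spread that the margin measures: how near either level comes to the true value is another matter.

This step by the rule: -20.6 kcal/mol plus 2.3 kcal/mol comes to -18.3 kcal/mol; the value computed at ωB97M-V/def2-TZVP is -18.8 kcal/mol; the difference, 0.5 kcal/mol, is inside the margin; since the margin is the span's longer side, a step beyond the end nearer the median can still lie inside it.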